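A: The forecaster saw the drawn structures, the list of bonds that change, the level and the medium. It saw no geometry and no energy. The reactant is `N[C:9](=O)[C:6](=O)[NH:8]O`, and the products are `N[CH:9]=O` and `O=[C:6]=[N:8]O`.

B: What must change, read off the drawings alone?

A: H8 sits on N8 in the reactant and on C9 in the product. C9-H8 forms, N8-H8 breaks, and C6-C9 breaks. The reacting atoms C9, C6, N8 and H8 make a ring of four atoms at the transition state.

B: How did the forecaster argue toward a barrier?

A: The forecaster reasoned that a hydrogen shift in a ring of four atoms, coupled to the cleavage of a carbon-carbon bond, should be costly. It thought the hydrogen would have to bridge over a narrow angle with poor orbital overlap. The forecaster judged that the neighbouring groups would help somewhat. It reasoned that the oxygen on C6 should stabilise the developing carbon-nitrogen double bond, and that the hydroxyl group on N8 should make H8 readier to leave. In the forecaster's view that help would leave the geometric cost in place, so a high barrier was expected.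

B: And for the geometry?

A: The forecaster expected the carbon-carbon bond to be stretched but still incompletely cleaved. It expected the bond from nitrogen to hydrogen to be stretched as well. The forecaster pictured bond making and bond breaking as balanced, so it guessed a central transition state.

B: Then the saddle point itself. What lengths does the calculation give?

A: The calculation gives C9-H8 at 1.44 Å and N8-H8 at 1.26 Å and C6-C9 at 2.18 Å at the transition state.

B: Lengths are one scale. What stands behind the bond orders?

A: A word on the scheme: the bond orders are of Wiberg's kind, in the IAO basis and the charges are IAO charges, at B3LYP-D3(BJ)/def2-SVP on the data set's geometries. On that scale the calculation gives a bond order of 0.35 for C9-H8 at the transition state, a bond order of 0.44 for N8-H8 and a bond order of 0.25 for C6-C9. The fourth bond of the ring shows a bond order of 1.52 for N8-C6.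

B: How far has each bond come?

A: On each bond's share: C6-C9 has made 72% of its change in bond order, and N8-H8 has made 51% of its change in bond order. For the new bond, C9-H8 has made 39% of its change in bond order. On these shares bond breaking runs ahead of bond making, whereas the forecaster had pictured the two as balanced.

B: Which facts does the calculation state about the carbon-carbon bond against the other two?

A: C6-C9 is further along than N8-H8 at the transition state, and at the transition state, C9-H8 is less advanced than C6-C9. For the whole ring, on average the three forming and breaking bonds stand at 54% of their change in bond order at the transition state, and the calculation gives a synchronicity of 0.83 at the transition state.

B: Now the energies. What is the convention?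

A: The convention is this: unless something else is named, an energy here is an electronic energy at B3LYP-D3/TZVP in the gas phase, and a barrier is counted from the reactant as the data set optimised it on its own. The energies are the RGD1 data set's own, at B3LYP-D3/TZVP; the set assigned the saddle point to this reaction with a trained classifier and reports no path followed from it at a DFT level; bond orders and charges are ours, at B3LYP-D3(BJ)/def2-SVP on the data set's geometries.

B: How high is the climb?

A: The calculation gives a barrier of 83.2 kcal/mol in electronic energy at B3LYP-D3/TZVP in the gas phase (above the reactant as the data set optimised it on its own).

B: And the two sides against each other?

A: The calculation gives a reaction energy of 31.3 kcal/mol in electronic energy at B3LYP-D3/TZVP in the gas phase (between the molecules of the two sides, each as the data set optimised it on its own). For the back reaction it gives a 52.0 kcal/mol reverse barrier in electronic energy at B3LYP-D3/TZVP in the gas phase (above the separate products, each as the data set optimised it on its own).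

B: Then the verdicts, item by item. The barrier?

A: On the barrier: the blind forecast of 68.0 kcal/mol for the barrier in electronic energy at B3LYP-D3/TZVP in the gas phase (above the reactant as the data set optimised it on its own) came out 15.2 kcal/mol too low.

B: The bond from nitrogen to hydrogen?

A: On that length: the blind forecast of 1.35 Å for N8-H8 at the transition state came out 0.09 Å too long, which counts as a hit.

B: The carbon-carbon distance?

A: On that length: the forecast of 2.10 Å for C6-C9 came out 0.08 Å too short, which counts as a hit.

B: And the position of the transition state?

A: On the position: the blind forecast that the transition state would be central holds: this is a central transition state.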